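Which bonds have to be made and broken, and between which labelled atoms, in `c1ccc([C:2]#[N+:8][CH2-:7])cc1.NC(=O)[CH:4]=[CH2:5]>>NC(=O)[C@H:4]1[C:2](c2ccccc2)=[N:8][CH2:7][CH2:5]1`?

The step drawn here, read from left to right, is a 1,3-dipolar cycloaddition of a nitrile ylide to an alkene.

Two bonds form: C2-C4 and C7-C5. Neither molecule has a bond that breaks outright. C4-C5, a double bond in the alkene, drops to a single bond in the product.

What does the ylide bring to the reacting atoms? Its reacting chain runs from C2 through N8 to C7. C2 is joined to N8 by a triple bond and bears a phenyl ring. N8 carries the formal positive charge and has no substituent beyond its two carbon neighbours. C7 is a methylene end, with two hydrogens and the formal negative charge, and a single bond links it to N8.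

What does the alkene bring? C4 bears one hydrogen and the amide group. The carbonyl carbon of that group is bonded directly to C4, and its nitrogen has two hydrogens. C5 is the terminal methylene group, with two hydrogens and no other substituent.

Which end meets which? As drawn, C2, the carbon with the phenyl ring, meets C4, the carbon with the amide group. The methylene end C7 meets the methylene end C5. The phenyl ring and the amide group therefore stand on neighbouring atoms of the product's ring.

What does the product look like? It has a single new five-membered ring beside the phenyl ring. Going round that ring from C4, the atoms are C2, N8, C7 and C5, and C5 is bonded back to C4. C2 keeps its phenyl ring and is joined to N8 by a double bond. N8 and C7 carry no formal charge in this structure, and the molecule as a whole is neutral, as each of the two starting molecules is. C7 and C5 are both ring methylene groups. C4 keeps its hydrogen and its amide group and is drawn as a stereocentre.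

A bond's progress is the share made of its change in Wiberg bond order from end to end of the path; the energies, electronic, in the gas phase, at B3LYP-D3(BJ)/def2-SVP, count from the complex of the two partners. This step's barrier is 5.9 kcal/mol and its reaction energy -60.1 kcal/mol. The saddle point in numbers: C2-C4 2.53 Å (bond order 0.15) and C7-C5 2.41 Å (bond order 0.27). The 166 steps of its class, computed alike, have a median of 23% for how far the two forming bonds have come at the saddle point, and eight of ten lie between 17% and 27%; here it is 21% on the mean: this step lies inside that span. Halved at the median of their reaction energies, -61.9 kcal/mol, these steps show a median of 22% at the saddle points of the more downhill half and of 24% in the other half: in this class the bonds have come less far at the saddle points of the more downhill steps; this step is of the less downhill half. Over 87 classes computed alike the classes' saddle points lie at a median of 27% in the most downhill third of the classes, by their median reaction energies (-107.9 kcal/mol to -31.5 kcal/mol), of 39% in the middle third and of 51% in the third at the uphill end (-9.5 kcal/mol to +39.7 kcal/mol); this step's class, at -61.9 kcal/mol, stands in the first third; for related steps textbooks know this direction, the more downhill the earlier the saddle point, as the Hammond postulate. A next step of this step's class has 6 points to allow for around the class's median: eight of ten or more of its steps keep within that; less far the more downhill that next step is. For steps of this kind the more reliable ωB97M-V/def2-TZVP puts the reaction energy about 8 kcal/mol lower than B3LYP-D3(BJ)/def2-SVP does, which would make it about -68 kcal/mol for this step. At ωB97M-V/def2-TZVP the median reaction energy for this step's class would be about -70 kcal/mol in place of -61.9 kcal/mol.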